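Let us begin with what the forecaster has in front of it: the drawing and the list of bonds that change, and nothing from the calculation, neither an energy nor a length nor a charge. The reaction on our board is `CS[C:2](=[S:3])[O:4][C@:1](C)(C(=O)N(C)C)[CH3:8]>>CS[C:2]([SH:3])=[O:4].CN(C)C(=O)[C:1](C)=[CH2:8]`.

As drawn, from left to right, this step is a Chugaev elimination.

We read the left side slowly. C2 carries a methylthio group, the thione sulfur S3 and the oxygen O4. O4 is joined to C1. C1 bears a methyl group, the dimethylamide group and C8, a second methyl carbon, and H8 is one of the hydrogens on C8. The reacting atoms S3, C2, O4, C1, C8 and H8 make a ring of six atoms. Around that ring H8-S3 forms, H8-C8 and C1-O4 break, C8-C1 rises to a double bond, O4-C2 rises to a double bond, and C2-S3 drops to a single bond.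

Now the forecaster's line of thought. The forecaster reasoned that a fully substituted C1 would let C1-O4 stretch readily. It reasoned that the hydrogen transfer would trail that stretching. The forecaster thought a large, soft sulfur atom would take H8 through a long contact. It assumed that the trade of multiplicities at C2 would cost little. The forecaster thought the dimethylamide group on C1 would conjugate with the forming double bond. From all this it expected a barrier below that of a simple ester pyrolysis. The forecaster guessed a length for C1-O4 and a length for H8-S3 at the saddle point. It concluded that a carbon-oxygen cleavage out in front and an unfinished hydrogen transfer would make a central transition state overall.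

We turn to the saddle point that the calculation locates. It carries a single imaginary frequency of 275i cm-1. In that mode, H8-S3 makes up 47% of the stretching of the three forming and breaking bonds in the imaginary mode, C1-O4 makes up 39% of the stretching of the three forming and breaking bonds in the imaginary mode and H8-C8 makes up 14% of the stretching of the three forming and breaking bonds in the imaginary mode. The ring atoms also give an angle H8-C8-C1-O4 of -7° at the transition state.

Start at the oxygen on C1. The calculation has C1-O4 measuring 1.47 Å at the reactant end of the path and C1-O4 measuring 2.21 Å at the transition state. The forecast of 2.05 Å for C1-O4 was 0.16 Å too short.

Next we walk over to the sulfur, where the optimised structure has H8-S3 measuring 1.90 Å, on the way to H8-S3 measuring 1.36 Å at the product end of the path. The blind forecast of 1.65 Å for H8-S3 at the transition state was 0.25 Å too short. On the carbon side of the transfer we have H8-C8 measuring 1.10 Å at the reactant end of the path and H8-C8 measuring 1.21 Å at the transition state.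

Lengths alone leave us comparing unlike bonds, so we bring in a common measure: the charges are IAO charges and the bond orders are of Wiberg's kind, in the IAO basis, at B3LYP-D3(BJ)/def2-SVP. At the saddle point we read a C1-O4 bond order of 0.21 at the transition state, an H8-C8 bond order of 0.65 and an H8-S3 bond order of 0.26. The bond order of H8-C8 at the transition state, 0.65, is larger than that of C1-O4, 0.21. Around the rest of the ring we write down an O4-C2 bond order of 1.54 at the transition state, a C2-S3 bond order of 1.28 and a C8-C1 bond order of 1.27. C1-O4 has covered 75% of the way to its product bond order. H8-C8 has covered 32% of the way to its product bond order, and H8-S3 has covered 27% of the way to its product bond order. The three forming and breaking bonds have made 44% of their change in bond order on average. On where the saddle point sits along the path, the blind forecast that the transition state would be central holds: this is a central transition state.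

What about the sequence? Along the path the bonds change in one stage. Along the path C1-O4 changes before H8-C8, and along the path H8-C8 and H8-S3 change together. Along the path H8-S3 lags behind C1-O4.

The charges deserve a line on the board as well. For the oxygen we note -0.32 e on O4 at the reactant end of the path and -0.46 e on O4 at the transition state. For the sulfur we note -0.18 e on S3 at the reactant end of the path and -0.21 e on S3 at the transition state.

That leaves the energies, and we need a convention for them: unless the sentence names something else, read every energy as electronic energy with zero-point energy at ωB97M-V/def2-TZVP on geometries from B3LYP-D3(BJ)/def2-SVP in the gas phase and every barrier as measured from the minimum at the reactant end of the path. Across the whole step the calculation has a reaction energy that comes to -1.2 kcal/mol in electronic energy with zero-point energy between the minima at the two ends of the path at ωB97M-V/def2-TZVP//B3LYP-D3(BJ)/def2-SVP in the gas phase. For the climb itself, on the geometries optimised at B3LYP-D3(BJ)/def2-SVP, the saddle point's and those of the minima on both sides, the barrier in electronic energy with zero-point energy above the minimum at the reactant end of the path in the gas phase comes to 21.0 kcal/mol at B3LYP-D3(BJ)/def2-SVP, 19.5 kcal/mol at B3LYP-D3(BJ)/def2-TZVP, 23.8 kcal/mol at PBE0-D3(BJ)/def2-SVP, 22.8 kcal/mol at PBE0-D3(BJ)/def2-TZVP and 28.2 kcal/mol at ωB97M-V/def2-TZVP. The blind forecast of 31.0 kcal/mol for the barrier in electronic energy with zero-point energy above the minimum at the reactant end of the path at ωB97M-V/def2-TZVP//B3LYP-D3(BJ)/def2-SVP in the gas phase was 2.8 kcal/mol too high.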